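In `FC(F)[C:6]#[N+:5][S-:2]` a difluoromethyl group sits on C6, and N5 links C6 to the terminal sulfur S2. In `CCS(=O)(=O)[C:1]#[N:9]` an ethylsulfonyl group sits on C1, and N9 is the terminal atom of the triple bond to C1. The product side holds one molecule, `CCS(=O)(=O)[c:1]1[s:2][n:5][c:6](C(F)F)[n:9]1`. As drawn, from left to right, this step is a 1,3-dipolar cycloaddition of a nitrile sulfide to a nitrile. The nitrile sulfide carries the triple bond C6-N5, with a formal positive charge on N5 and a formal negative charge on S2. The nitrile carries the triple bond N9-C1, and its sulfonyl sulfur, an atom distinct from S2, bears two oxygen atoms and the ethyl group. The product is built on a five-membered ring of two carbon atoms, two nitrogen atoms and one sulfur atom. On the product side C6-N9 is a new bond and S2-C1 is a new bond. C6 stands between N5 and N9 with the difluoromethyl group as its third neighbour, and C1 stands between N9 and S2 with the sulfonyl sulfur as its third neighbour. No triple bond remains in the product, where C6-N5 and N9-C1 are ring bonds. Neither formal charge remains there.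

By reaction energy is meant the difference between the separate, relaxed molecules of the two sides; the energies are electronic, in the gas phase; the geometries come from B3LYP-D3(BJ)/def2-SVP and stay the same at both levels. At B3LYP/def2-SVP this step's reaction energy is -59.0 kcal/mol; at B3LYP-D3(BJ)/def2-SVP it is -66.5 kcal/mol, a shift of -7.5 kcal/mol. Among the 61 steps counted for this class, the same change of level shifts the reaction energy by -7.0 kcal/mol in the median, by -7.8 kcal/mol to -5.9 kcal/mol in eight of ten; this step is among those counted and lies inside that span. Given a further step of the class, its reaction energy at B3LYP/def2-SVP less 7.0 kcal/mol stands for the one at B3LYP-D3(BJ)/def2-SVP; the margin is 1.1 kcal/mol (how far the span above reaches from its median); the margin tells how well the one level can stand in for the other in this class, not how accurate either is. This step by the rule: -59.0 kcal/mol less 7.0 kcal/mol comes to -66.0 kcal/mol, against -66.5 kcal/mol at B3LYP-D3(BJ)/def2-SVP, a gap of 0.5 kcal/mol, inside the margin.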